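`O=[C:3]([N:4]=[N+:5]=[N-:2])[CH2:7]Oc1ccccc1`

What does exchanging the phenoxy group on C7 for a chlorine atom do to the barrier of the rearrangement in which an acyl azide loses dinitrogen and gives an isocyanate?

As drawn, both members carry a carbonyl carbon C3 with the azide chain N4, N5, N2 on one side and the methylene carbon C7 on the other. The phenoxy member, `[N-:2]=[N+:5]=[N:4][C:3](=O)[CH2:7]Oc1ccccc1`, has the oxygen of its phenoxy group on C7, and the chloro member, `[N-]=[N+]=NC(=O)CCl`, has a chlorine atom there. The step, drawn for the phenoxy member, is `O=[C:3]([N:4]=[N+:5]=[N-:2])[CH2:7]Oc1ccccc1>>[N:2]#[N:5].O=[C:3]=[N:4][CH2:7]Oc1ccccc1`. C7-C3 breaks, C7-N4 forms, N4-N5 breaks, C3-N4 rises to a double bond and N5-N2 rises to a triple bond, so the changed group sits directly on an atom that exchanges one bond for another.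

The forecaster pictured C7 as a bridged carbon carrying a partial positive charge on its way to N4. It reasoned that a group able to feed electron density into C7 should give a lower barrier. It thought that both groups would withdraw inductively and that oxygen should give back more through its lone pairs than chlorine, even with the phenyl ring draining some of that donation. The forecaster concluded that the phenoxy member should have the lower barrier. It judged that the charge on C7 would be only partial and that the ring would temper the donation, and it guessed the gap between the members from that.

The level is ωB97M-V/def2-TZVP//B3LYP-D3(BJ)/def2-SVP in the gas phase and the energies are given in electronic energy, unless something else is named; a barrier is counted from the reactant at its lowest located minimum. On the direction of the effect, the blind forecast that the phenoxy member would have the lower barrier does not hold: the barrier in electronic energy above the reactant at its lowest located minimum at ωB97M-V/def2-TZVP//B3LYP-D3(BJ)/def2-SVP in the gas phase for the chloro member, 28.2 kcal/mol, is lower than that for the phenoxy member, 29.6 kcal/mol. As for its size, the blind forecast of 1.5 kcal/mol for the gap by which the phenoxy member would lie below the other, both barriers taken in electronic energy above the reactant at its lowest located minimum at ωB97M-V/def2-TZVP//B3LYP-D3(BJ)/def2-SVP in the gas phase, came out 2.9 kcal/mol too large. In the calculation, the barrier in electronic energy above the reactant at its lowest located minimum at ωB97M-V/def2-TZVP//B3LYP-D3(BJ)/def2-SVP in the gas phase of the chloro member lies 1.4 kcal/mol below that of the phenoxy member.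

Each transition state can now be read bond by bond. By bond order is meant the Wiberg bond order in the IAO basis, by charge the IAO charge, at B3LYP-D3(BJ)/def2-SVP. The group stands on C7. The bonds to ask about are C7-N4 and C7-C3, each set beside N4-N5. N4-N5 is further along than C7-N4 at the transition state of the phenoxy member, and at the transition state of the phenoxy member, N4-N5 is further along than C7-C3. Turning to the chloro member, at the transition state of the chloro member, N4-N5 is further along than C7-N4, and N4-N5 is further along than C7-C3 at the transition state of the chloro member.

For the position of the saddle point on the path, the transition state is early in both members. The two members are about the same in the mean share of their change in bond order that the three forming and breaking bonds have made, the charge on C3, the charge on N5 and the synchronicity, all at the transition state.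

The two ends of the new bond C7-N4 come next. The charge on C7 at the transition state of the phenoxy member, -0.05 e, is more positive than that at the transition state of the chloro member, -0.25 e. Both charges are negative, so by this measure the forecaster's guess of a partial positive charge on C7 itself does not hold. At the other end of that bond, the charge on N4 at the transition state of the chloro member, -0.24 e, is more positive than that at the transition state of the phenoxy member, -0.28 e.

Where the step ends, the reaction energy in electronic energy between the separate, relaxed molecules of the two sides at ωB97M-V/def2-TZVP//B3LYP-D3(BJ)/def2-SVP in the gas phase for the chloro member, -55.2 kcal/mol, is higher than that for the phenoxy member, -57.0 kcal/mol. For comparison, the barrier in electronic energy above the reactant at its lowest located minimum at B3LYP-D3(BJ)/def2-SVP in the gas phase for the phenoxy member, 36.0 kcal/mol, and that for the chloro member, 36.7 kcal/mol, are about the same.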